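`Clc1ccc([N:2]=[N+:5]=[N-:6])cc1.C/[CH:4]=[CH:9]/OC(F)(F)F`

Two bonds have to be made, N2-C4 and N6-C9: `Clc1ccc([N:2]=[N+:5]=[N-:6])cc1.C/[CH:4]=[CH:9]/OC(F)(F)F>>C[C@H:4]1[N:2](c2ccc(Cl)cc2)[N:5]=[N:6][C@@H:9]1OC(F)(F)F`. As drawn, from left to right, this step is a 1,3-dipolar cycloaddition of an azide to an alkene. C4-C9, drawn double in the alkene, drops to a single bond, and so does N2-N5, drawn double in the azide.

Two atoms on each partner take part: N2 and N6 on the azide, C4 and C9 on the alkene. N2 is the nitrogen that carries the chlorophenyl ring, N6 is the terminal nitrogen of the chain, and N5 stands between them. On the alkene, C4 carries the methyl group and C9 carries the trifluoromethoxy group through its oxygen. The new bonds join the aryl-bearing nitrogen to the methyl-bearing carbon and the terminal nitrogen to the oxygen-bearing carbon.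

The formal plus charge on N5 and the formal minus charge on N6 are gone in the product, where N5 and N6 are joined by a double bond. N5 gains no new partner: it stays bound to N2 and N6. The chlorine on the ring and the three fluorines stay as drawn.

The drawn product has a five-membered ring of three nitrogens in a row and two carbons. Both C4 and C9 are drawn as stereocentres in it.

Open are three matters: where the transition state lies, how high it stands, and what lengths the new bonds reach. Energies along the path need their terms. What follows is electronic energy at B3LYP-D3(BJ)/def2-SVP in the gas phase, with each barrier counted from the complex of the two partners, wherever nothing else is named. By bond order is meant the Wiberg bond order in the IAO basis, by charge the IAO charge. The path runs in one stage.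

How far apart do N2 and C4 stand, and N6 and C9, on the climb? At 1% of the stretch of the path in which the bonds change, the electronic energy at B3LYP-D3(BJ)/def2-SVP in the gas phase is 11.7 kcal/mol above the complex of the two partners, with N2-C4 at 2.52 Å (bond order 0.05), N6-C9 at 2.61 Å (0.05).

Where does the transition state lie? The transition state comes at 43% of the stretch of the path in which the bonds change. Judged by how far the bond changes have come at the transition state, 36% on average (under 40% early, over 60% late), the transition state is early; the per cent of the stretch says where it lies on the way, which is another measure.

How high does that saddle point stand? The calculation gives a barrier that comes to 22.1 kcal/mol in electronic energy above the complex of the two partners at B3LYP-D3(BJ)/def2-SVP in the gas phase. Right beside it stands a barrier that comes to 27.4 kcal/mol in electronic energy above the complex of the two partners at ωB97M-V/def2-TZVP//B3LYP-D3(BJ)/def2-SVP in the gas phase.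

The atoms to keep in view across the saddle point remain N2, C4, N6 and C9.

On the other side of the saddle point, what lengths do N2-C4 and N6-C9 reach? At 73% of the stretch of the path in which the bonds change, the electronic energy at B3LYP-D3(BJ)/def2-SVP in the gas phase is 10.7 kcal/mol above the complex of the two partners, with N2-C4 at 1.86 Å (bond order 0.68), N6-C9 at 1.79 Å (0.75). At 73% of that stretch the path is not yet at its end: the energy there lies 31.4 kcal/mol above the minimum at the product end of the path. For the whole step the computed result is a -20.7 kcal/mol reaction energy in electronic energy between the minima at the two ends of the path at B3LYP-D3(BJ)/def2-SVP in the gas phase.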